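At the transition state of this step, which of the changing bonds has come furthest? Start with the reaction as drawn: `CC(C)C[C:1]#[CH:5].C1CO[BH:2]O1>>CC(C)C/[CH:1]=[CH:5]/[B:2]1OCCO1`. The step drawn here, read from left to right, is a hydroboration of an alkyne by a free monomeric borane, boron and hydrogen adding to one side over four centres. Partner A is `[CH:5]#[C:1]CC(C)C`, which bears C1 and C5, and partner B is `[BH:2]1OCCO1`, which bears B2 and H2.

What has to happen? Read it off the labels. C5 is the end carbon of the triple bond and carries one hydrogen, and C5-B2 forms there. C1 is the inner carbon, and it carries a methylene group leading to the branched chain. C1-H2 forms at that carbon, and B2-H2 breaks. C5-C1 is drawn triple on the left and double on the right. Partner B is a five-membered ring holding two oxygen atoms. Its boron, B2, is bonded to both oxygens and to H2.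

You now have some open questions. Do these changes run in one go, or does an intermediate lie on the way? Which frontier orbital pairing has the narrower gap? How far has each bond travelled at the top, and what does the top cost?

Take the shape of the path: along the path the bonds change in one stage. And the frontier orbitals? The gap from the HOMO of partner A to the LUMO of partner B at B3LYP-D3(BJ)/def2-SVP, 8.1 eV, is smaller than the gap from the HOMO of partner B to the LUMO of partner A at B3LYP-D3(BJ)/def2-SVP, 8.8 eV.

Now go to the transition state itself. The optimised structure has C5-B2 at 1.73 Å and C1-H2 at 1.72 Å and B2-H2 at 1.27 Å at the transition state. Your yardsticks are B2-H2 at 1.20 Å at the reactant end of the path, C5-B2 at 1.55 Å at the product end of the path and C1-H2 at 1.10 Å.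

Lengths alone leave you comparing unlike bonds, so turn to bond orders. Note that by bond order is meant the Wiberg bond order in the IAO basis, at B3LYP-D3(BJ)/def2-SVP. How far has each bond come? C5-B2 has made 55% of its change in bond order at the transition state, C1-H2 has made 17% of its change in bond order, and B2-H2 has made 30% of its change in bond order. There is the answer to our opening question: at the transition state, C1-H2 is less advanced than C5-B2, and at the transition state, B2-H2 is less advanced than C5-B2. And where does this point lie between the two ends? The three forming and breaking bonds have made 34% of their change in bond order on average at the transition state, and the transition state is early.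

What about the energy? Here is the convention: unless the sentence names something else, read every energy as electronic energy with zero-point energy at ωB97M-V/def2-TZVP on geometries from B3LYP-D3(BJ)/def2-SVP in the gas phase and every barrier as measured from the separated molecules. The calculation gives a barrier of 31.9 kcal/mol at ωB97M-V/def2-TZVP//B3LYP-D3(BJ)/def2-SVP in the gas phase, in electronic energy with zero-point energy, above the separated molecules.

Where does that cost sit? Ask what it takes to bend each partner into shape. The electronic distortion energy of partner B at B3LYP-D3(BJ)/def2-SVP in the gas phase, 29.1 kcal/mol, is larger than that of partner A, 10.0 kcal/mol. Then bring in the attraction between the bent partners: the 10.0 kcal/mol of electronic energy to distort partner A, the 29.1 kcal/mol of electronic energy to distort partner B and the electronic interaction energy of -9.0 kcal/mol between them add up to the barrier of 30.1 kcal/mol in electronic energy above the separated molecules at B3LYP-D3(BJ)/def2-SVP in the gas phase.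

Finally, where does the step end? The calculation arrives at a reaction energy of -44.8 kcal/mol at ωB97M-V/def2-TZVP//B3LYP-D3(BJ)/def2-SVP in the gas phase, in electronic energy with zero-point energy, between the separate, relaxed molecules of the two sides.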